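`CC[C@@:3]1([Cl:9])[N:2]=[N:7]1>>CC[C:3][Cl:9].[N:2]#[N:7]`

`FC(F)(F)OC[C@@:3]1([Cl:9])[N:2]=[N:7]1>>FC(F)(F)OC[C:3][Cl:9].[N:2]#[N:7]`

Read from left to right, both reactions drawn here are of one class: each is a loss of dinitrogen from a diazirine to a carbene.

One swap separates the two structures: the methyl group of the methyl member stands as a trifluoromethoxy group in the trifluoromethoxy member. The rest of the drawing is shared. Each reactant is a diazirine, a three-membered ring of C3, N2 and N7, with N2 and N7 joined by a double bond. C3 is the ring's one carbon and carries four bonds: to N2, to N7, to the chlorine Cl9 and to a methylene carbon outside the ring. The swapped group sits on that methylene carbon. It is bonded to no reacting atom, and the methylene carbon stands between it and C3. In the methyl member the chain on C3 is an ethyl group; in the trifluoromethoxy member the methylene carbon holds the oxygen of the group. For both reactions, C3-N2 breaks and C3-N7 breaks, and no new bond forms. N2 and N7 leave as dinitrogen, where N2-N7 is drawn as a triple bond. The other product is the carbene: C3 with two bonds, one to Cl9 and one to the methylene carbon.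

The energies at both levels rest on the geometries optimised at B3LYP-D3(BJ)/def2-SVP; no lower barrier is named where the two lie within 1.0 kcal/mol; for either member a barrier is the height above the reactant at its lowest located minimum; every barrier below is an electronic energy in the gas phase.

At B3LYP-D3(BJ)/def2-SVP one finds a barrier of 34.2 kcal/mol for the methyl member and of 31.8 kcal/mol for the trifluoromethoxy member: the trifluoromethoxy member has the lower one, by 2.4 kcal/mol.

At B3LYP-D3(BJ)/def2-TZVP the calculation gives 29.6 kcal/mol for the methyl member and 26.5 kcal/mol for the trifluoromethoxy member; the trifluoromethoxy member's is the lower by 3.1 kcal/mol.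

The barriers move by -4.6 kcal/mol for the methyl member and by -5.3 kcal/mol for the trifluoromethoxy member between B3LYP-D3(BJ)/def2-SVP and B3LYP-D3(BJ)/def2-TZVP; with its sign, as the trifluoromethoxy member's barrier less the methyl member's, the gap reads -2.4 kcal/mol and then -3.1 kcal/mol: a move of 0.7 kcal/mol.

Across 102 counted pairs of 78 reactions in this class, 4.3 kcal/mol is the median size of a barrier's move and 0.3 kcal/mol that of a gap's; eight of ten gaps move by 0.7 kcal/mol or less; the order that is called at B3LYP-D3(BJ)/def2-SVP, in 60 pairs, stands at B3LYP-D3(BJ)/def2-TZVP in 58, is turned round in none and is too close to call in 2; this pair is one of those counted.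

Where a further pair of the class comes in, take the gap at B3LYP-D3(BJ)/def2-SVP as the estimate of the gap at B3LYP-D3(BJ)/def2-TZVP, usually to within 0.7 kcal/mol; a single barrier is another matter: its median move, 4.3 kcal/mol, is at least twice the gap's, 0.3 kcal/mol; these numbers leave aside how near either level comes to the truth.

Worked on this pair: a move of 0.7 kcal/mol, within the 0.7 kcal/mol that eight of ten keep; the pair's order holds: the trifluoromethoxy member has the lower barrier at B3LYP-D3(BJ)/def2-SVP and at B3LYP-D3(BJ)/def2-TZVP.

How often such an estimate holds was counted on some computed cases of the class; for further cases it may hold less often.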